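`CO[C@@H:9]1[C:5](=O)[CH:3]=[C:4]1c1ccccc1F`

The bonds in this step: C5-C9 breaks, C5-C3 rises to a double bond, C4-C9 rises to a double bond, and C3-C4 drops to a single bond. One molecule goes in, one comes out, with the same atoms: `CO[C@@H:9]1[C:5](=O)[CH:3]=[C:4]1c1ccccc1F>>CO/[CH:9]=[C:4](/c1ccccc1F)[CH:3]=[C:5]=O`.

The reactant is `CO[C@@H]1C(=O)C=C1c1ccccc1F`, a four-membered all-carbon ring that holds a ketone and one ring double bond, with a methoxy group and a fluorinated phenyl ring as its substituents.

Now the same molecule with labels: `CO[C@@H:9]1[C:5](=O)[CH:3]=[C:4]1c1ccccc1F`. Walking round the ring, C5 carries the carbonyl oxygen and has C3 and C9 as its ring neighbours. C3 carries one hydrogen and is double-bonded to C4. C4 carries the aryl group, a phenyl ring with its fluorine ortho to the point of attachment. C9 stands between C4 and C5, carries the methoxy group and one hydrogen, and is the one stereocentre as drawn. The two carbons of the breaking bond are therefore the carbonyl carbon C5 and the methoxy-bearing carbon C9.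

The product is `CO/C=C(\C=C=O)c1ccccc1F`, labelled `CO/[CH:9]=[C:4](/c1ccccc1F)[CH:3]=[C:5]=O`, and it is an open chain. Its backbone runs C9, C4, C3, C5 and ends at the carbonyl oxygen, which stays on C5. C5 now has double bonds on both sides, to C3 and to that oxygen. C3 keeps its hydrogen and links C4 to C5. C4 keeps the fluorinated aryl ring, unchanged, and is the branch point of the chain. C9 keeps the methoxy group and its hydrogen, and its stereocentre is gone. As drawn, the methoxy group stands across the new double bond from the aryl ring, on the same side as C3.

For this reaction's class there is a card, counted over 59 reactions that we computed ourselves; as drawn, each is an electrocyclic ring opening of a cyclobutenone to a vinylketene, and each has a path that joins its two ends; all of them are computed here along the path that forms the new stereogenic double bond in the (E) form, and have an aryl or hetaryl group as their varied group. A barrier counts from the minimum at the reactant end of the path; all energies are electronic, at ωB97M-V/def2-TZVP//B3LYP-D3(BJ)/def2-SVP in the gas phase. From 24.1 kcal/mol to 37.2 kcal/mol run the middle eight tenths of the card's barriers; the median of all is 29.2 kcal/mol. How far such an estimate carries, the members show: left out in turn and given the median of the others, they are missed by 4.5 kcal/mol on the mean; for 20% of them the estimate lies within two kcal/mol. The card's estimate for this reaction, made without it, comes to 29.1 kcal/mol. The barrier from the calculation itself is 38.9 kcal/mol. Among the card's barriers this one lies over the upper end of the span that holds eight of ten. The estimate came out 9.8 kcal/mol too low, a miss larger than the card's mean error of 4.5 kcal/mol. At the saddle point, C5-C9 measures 2.11 Å to 2.17 Å in eight of ten of the card's reactions, 2.13 Å by the card's estimate and 2.13 Å in the calculation. By how far its bonds have changed, this is a central transition state.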